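`C[Si](C)(C)C[C:3]1=[CH:6][CH:8]=[CH:1][C@@H:5]1[SiH3:9]`

On C5, the saturated ring carbon of `C[Si](C)(C)C[C:3]1=[CH:6][CH:8]=[CH:1][C@@H:5]1[SiH3:9]`, sit one hydrogen and the silyl group, whose silicon atom Si9 carries three hydrogens. C5 has two ring neighbours, and they differ as drawn. C3 bears the trimethylsilylmethyl group, in which a methylene links the ring to a silicon atom with three methyl groups; C3 carries no hydrogen. C1 bears a single hydrogen and no other substituent. The remaining ring positions, C6 and C8, also bear one hydrogen each. The molecule is a substituted cyclopentadiene: a ring of five carbon atoms with two double bonds. The labelled form `C[Si](C)(C)C[C:3]1=[CH:6][CH:8]=[CH:1][C@@H:5]1[SiH3:9]` shows where each atom stands in this ring.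

In the reaction, Si9-C5 breaks and Si9-C1 forms, so the silyl group passes from C5 to its unsubstituted ring neighbour C1. In the same step, the bonding around the ring is rearranged: C5-C3 rises to a double bond, C8-C6 rises to a double bond, C1-C8 drops to a single bond and C6-C3 drops to a single bond. The product, `C[Si](C)(C)CC1=C[C@@H]([SiH3])C=C1`, is an isomer of the reactant and is again a cyclopentadiene, labelled `C[Si](C)(C)C[C:3]1=[CH:5][C@@H:1]([SiH3:9])[CH:8]=[CH:6]1`. Its saturated ring carbon is now C1, which holds the silyl group and its one hydrogen. C5 has become a ring carbon of a double bond and keeps its hydrogen. C3 still bears the trimethylsilylmethyl group, and C5 now stands between C3 and the silyl-bearing C1. C6 and C8 keep their hydrogens and form the second double bond of the ring.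

A card of this reaction's class is counted over 43 reactions that we have computed ourselves, each with a path that joins its two ends; each is, as drawn, a [1,5]-sigmatropic shift of a silyl group around a cyclopentadiene ring; all of them are computed here along the path that moves the silyl group from the saturated ring carbon to the neighbouring ring carbon on the side away from the ring's other group, and start from a 5-(dimethylsilyl)cyclopentadiene with a group at position 1, a 5-silylcyclopentadiene with a group at position 1 or a 5-(trimethylsilyl)cyclopentadiene with a group at position 1. Energies are electronic energies at ωB97M-V/def2-TZVP//B3LYP-D3(BJ)/def2-SVP in the gas phase; a barrier counts from the minimum at the reactant end of the path. On the card the middle eight tenths of the barriers run from 12.3 kcal/mol to 14.3 kcal/mol, around a median of 12.8 kcal/mol. As an estimate for a member left out, the median of the others has a mean absolute error of 0.7 kcal/mol; for 91% of the members it lies within two kcal/mol. For this reaction the estimate, the median of the other members, is 12.8 kcal/mol. Its calculated barrier is 13.5 kcal/mol. This barrier lies inside the span in which eight of ten of the card's barriers lie. The estimate missed by 0.7 kcal/mol, too low; that is about as large as the card's mean error of 0.7 kcal/mol. At the saddle point, Si9-C1 measures 2.14 Å to 2.20 Å in eight of ten of the card's reactions, 2.15 Å by the card's estimate and 2.13 Å in the calculation; Si9-C5 measures 2.14 Å to 2.19 Å in eight of ten of the card's reactions, 2.16 Å by the card's estimate and 2.14 Å in the calculation. By how far its bonds have changed, this is a central transition state.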